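Both reactions join a furan substituted at one ring carbon to the same alkene, `C=C[N+](=O)[O-]`. In the cyano member the furan is `N#Cc1ccoc1`, in the bromo member it is `Brc1ccoc1`, and nothing else differs. The labelled equation of the cyano member reads `N#C[c:6]1[cH:1][cH:8]o[cH:4]1.O=[N+]([O-])[CH:5]=[CH2:9]>>N#C[C:6]1=[CH:1][C@@H:8]2O[C@H:4]1[CH2:9][C@H:5]2[N+](=O)[O-]`. Two bonds form: C8-C5 is a new bond to the carbon that bears the nitro group, and C4-C9 is a new bond to the methylene end of the alkene. The varied group sits on C6. C6 itself takes no new bond. It is joined directly to C4, one of the two furan carbons that do, while C8 lies across the ring beyond C1. In the drawn product C1-C6 rises to a double bond while C1-C8, C4-C6 and C5-C9 drop to single bonds, and the varied group ends up on an alkene carbon of the bicyclic skeleton. The reacting atoms form a ring of six atoms at the transition state, and its shape is exo in both members.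

From the structures the forecaster reasoned that the furan would have to supply electron density to the nitro-substituted alkene. The forecaster argued that the cyano group would pull density out of the ring, and that this should hamper the reaction. Bromine was expected to give some density back through its lone pairs, so that furan should stay closer to the parent in donor ability. The forecaster thought that the orientation of the two partners would suit the cyano furan relatively better, and that this should shrink the difference but would leave its direction unchanged.

For the energies, the level is ωB97M-V/def2-TZVP//B3LYP-D3(BJ)/def2-SVP in the gas phase and the energies are given in electronic energy, unless something else is named; a barrier is counted from the separated molecules. As to which member comes out below, the blind forecast that the bromo member would have the lower barrier holds: the barrier in electronic energy above the separated molecules at ωB97M-V/def2-TZVP//B3LYP-D3(BJ)/def2-SVP in the gas phase for the bromo member, 15.9 kcal/mol, is lower than that for the cyano member, 18.8 kcal/mol. In the calculation, the barrier in electronic energy above the separated molecules at ωB97M-V/def2-TZVP//B3LYP-D3(BJ)/def2-SVP in the gas phase of the bromo member lies 2.9 kcal/mol below that of the cyano member. The blind forecast of 1.5 kcal/mol for the gap by which the bromo member would lie below the other, both barriers taken in electronic energy above the separated molecules at ωB97M-V/def2-TZVP//B3LYP-D3(BJ)/def2-SVP in the gas phase, came out 1.4 kcal/mol too small, which counts as a hit.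

The next thing to inspect is each transition state; here the bond orders are of Wiberg's kind, in the IAO basis and the charges are IAO charges, at B3LYP-D3(BJ)/def2-SVP. The bond beside the varied group is C4-C9, and its partner is C8-C5. In one case, at the transition state of the cyano member, C8-C5 is less advanced than C4-C9. Likewise, at the transition state of the bromo member, C8-C5 is less advanced than C4-C9. On the position along the path, the transition state is central in both members. The atom next to the varied group appears as C4 with a charge of 0.08 e at the transition state of the cyano member and as C4 with a charge of 0.06 e at the transition state of the bromo member. Among the remaining descriptors, the two members are about the same in the mean share of their change in bond order that the two forming bonds have made, the charge on C8, the charge on C5, the charge on C9 and the synchronicity, all at the transition state. Where the step ends, the reaction energy in electronic energy between the separate, relaxed molecules of the two sides at ωB97M-V/def2-TZVP//B3LYP-D3(BJ)/def2-SVP in the gas phase for the bromo member, -18.7 kcal/mol, is lower than that for the cyano member, -15.6 kcal/mol. With the geometry's own method, the barrier in electronic energy above the separated molecules at B3LYP-D3(BJ)/def2-SVP in the gas phase for the bromo member, 11.7 kcal/mol, is lower than that for the cyano member, 14.2 kcal/mol.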